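The chloro member: `C[C@H:1]1[CH:2]=[C:5](Cl)[CH2:6][N:4]=[N:9]1>>C/[CH:1]=[CH:2]/[C:5](Cl)=[CH2:6].[N:4]#[N:9]`

The trifluoromethyl member: `C[C@@H:1]1[CH:2]=[C:5](C(F)(F)F)[CH2:6][N:4]=[N:9]1>>C/[CH:1]=[CH:2]/[C:5](C(F)(F)F)=[CH2:6].[N:4]#[N:9]`

The two reactions shown share their class: either one, taken from left to right as drawn, is a retro-Diels-Alder loss of dinitrogen from a 3,6-dihydropyridazine to a diene.

Same in both the chloro member and the trifluoromethyl member: the left-hand side is one molecule, a six-membered ring, and the right-hand side is two molecules, an open-chain diene and dinitrogen. Ring order for later: C1, C2, C5, C6, N4, N9, with C2-C5 and N4-N9 drawn double. Two bonds break, C1-N9 and C6-N4, and that opens the ring and frees N4 and N9 as dinitrogen. C1-C2 rises to a double bond, drawn trans on the right. C5-C6 rises to a double bond as well. C2-C5 drops to a single bond. N4-N9, double on the left, is triple on the right. No pair of atoms unbonded on the left is bonded on the right.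

The one changed group is on C5: a chlorine atom in the chloro member, a trifluoromethyl group in the trifluoromethyl member. On the left, that puts it directly on a ring carbon whose own bonds change, C2-C5 and C5-C6, and next to C6, which carries one of the breaking bonds. On the right, it sits on C5 as an inner carbon of the diene, between C2 and the methylene end C6.

Neither kind of energy has structures of its own: structures and harmonic frequencies are those of B3LYP-D3(BJ)/def2-SVP; only the kind of energy changes; level and medium stay B3LYP-D3(BJ)/def2-SVP and the gas phase; which member has the lower, that is the more negative, reaction energy is said only for differences above 1.0 kcal/mol; one definition serves both members: right-hand side less left-hand side, taken between the separate, relaxed molecules of the two sides; each free energy is that of ideal gases at 1 atm and 298.15 K; one molecule ends as two in both reactions: translation and rotation are gained at the cost of vibration, a gain of entropy that the free energy counts and the electronic energy does not.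

In electronic energy the chloro member shows a reaction energy of -33.6 kcal/mol, the trifluoromethyl member one of -31.0 kcal/mol: the chloro member is lower in reaction energy by 2.6 kcal/mol.

For the reaction energy in free energy the calculation returns -48.5 kcal/mol for the chloro member and -45.6 kcal/mol for the trifluoromethyl member; the two differ by 2.9 kcal/mol, with the chloro member the lower.

The trifluoromethyl member's reaction energy less the chloro member's equals the energy of an exchange on paper, in which the trifluoromethyl member's reaction runs forwards and the chloro member's backwards.

As the kind of energy changes, the chloro member's reaction energy shifts by -14.9 kcal/mol, the trifluoromethyl member's by -14.6 kcal/mol: the difference goes from +2.6 kcal/mol to +2.9 kcal/mol, a change of 0.3 kcal/mol.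

For 315 pairs from 253 reactions of the class, 0.4 kcal/mol is the median size of a difference's change, 14.8 kcal/mol that of a reaction energy's shift; in eight pairs out of ten the change is 0.8 kcal/mol or less; ranking is possible in electronic energy for 240 pairs: in free energy the ranking comes out the same in 216, opposite in none, too close to call in 24; that count includes this pair.

For a pair of the class that was not counted, take the difference in free energy to be its value in electronic energy: within 0.8 kcal/mol of that value eight times out of ten; the lower member stays the lower in 216 of 240 pairs that can be ranked; one reaction energy alone shifts by 14.8 kcal/mol in the median, at least double the 0.4 kcal/mol of a difference; agreement between the two settings is counted; the accuracy of the harmonic treatment is a separate matter.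

Carried over unchanged, this pair's difference would be off by 0.3 kcal/mol, within the 0.8 kcal/mol allowed; the ranking is the same both times: the chloro member lies lower in electronic energy and in free energy.

How often such an estimate holds was counted on some computed cases of the class; for further cases it may hold less often.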